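At the reactant end of the path lie two partners, joined by no bond as drawn: the diazo compound `C[CH:1]=[N+:8]=[N-:5]` and the alkyne `c1coc(C[C:6]#[CH:7])n1`. The step as drawn is `C[CH:1]=[N+:8]=[N-:5].c1coc(C[C:6]#[CH:7])n1>>C[C@@H:1]1[N:8]=[N:5][CH:7]=[C:6]1Cc1ncco1`. In the diazo compound, C1 carries a methyl group and one hydrogen and is bonded to the central nitrogen N8, which bears a formal positive charge; the terminal nitrogen N5 bears a formal negative charge. In the alkyne, C7 is the terminal carbon and carries one hydrogen, and C6 carries a methylene group. That methylene group links the triple bond to a five-membered ring holding one oxygen and one nitrogen atom, and this ring is drawn alike on both sides of the arrow. As drawn, from left to right, this step is a 1,3-dipolar cycloaddition of a diazo compound to an alkyne.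

Comparing the two sides, two bonds form, C1-C6 and N5-C7. Each joins an end of the diazo unit to an end of the triple bond. The atoms C1, N8, N5, C7 and C6 then make up a new ring. C1 keeps its methyl group and its hydrogen, C7 keeps its hydrogen, and C6 keeps the methylene group. C1-N8 drops to a single bond. C6-C7 is drawn as a triple bond on the left and as a double bond on the right.

Energies are given in electronic energy at B3LYP-D3(BJ)/def2-SVP in the gas phase and a barrier is counted from the complex of the two partners, unless something else is named. By bond order is meant the Wiberg bond order in the IAO basis, by charge the IAO charge. The two distances to look at are C1-C6 and N5-C7. 2% into the stretch of the path in which the bonds change, the electronic energy at B3LYP-D3(BJ)/def2-SVP in the gas phase stands at 8.4 kcal/mol above the complex of the two partners; C1-C6 is 2.66 Å long (bond order 0.06), N5-C7 is 2.59 Å long (0.06).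

Where along the way does the transition state lie? 31% of the stretch of the path in which the bonds change lies before the transition state. How high does the energy stand at that saddle point? The calculation gives a barrier that comes to 15.9 kcal/mol in electronic energy above the complex of the two partners at B3LYP-D3(BJ)/def2-SVP in the gas phase. Beside it stands a barrier that comes to 18.0 kcal/mol in electronic energy above the complex of the two partners at ωB97M-V/def2-TZVP//B3LYP-D3(BJ)/def2-SVP in the gas phase. How far have C1-C6 and N5-C7 come at that saddle point? At the transition state the two forming bonds stand, on average, at 26% of their change in bond order; under 40% counts as early and over 60% as late, so it is early; the per cent of the stretch measures something else, the place on the way. Along the path the bonds change in one stage.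

The pairs C1-C6 and N5-C7 are again the ones to read beyond the saddle point. 51% into the stretch of the path in which the bonds change, the electronic energy at B3LYP-D3(BJ)/def2-SVP in the gas phase stands at 8.2 kcal/mol above the complex of the two partners; C1-C6 is 2.02 Å long (bond order 0.60), N5-C7 is 2.11 Å long (0.53). From the point at 51% of that stretch the energy has 59.6 kcal/mol yet to fall to the minimum at the product end of the path. The computed path has a -51.4 kcal/mol reaction energy in electronic energy between the minima at the two ends of the path at B3LYP-D3(BJ)/def2-SVP in the gas phase.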